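The structures of the step, `C/[N+:3]([O-:4])=[CH:7]/c1ccc(Cl)cc1.COC[C:2]#[CH:8]>>COC[C:2]1=[CH:8][O:4][N:3](C)[C@@H:7]1c1ccc(Cl)cc1`, put a methyl group on N3 and the negative formal charge on O4, with the positive charge on N3 itself. C7 carries one hydrogen and a phenyl ring with chlorine para to the point of attachment. On the other partner, C8 is the terminal carbon with its one hydrogen, and C2 bears the methoxymethyl group. As drawn, from left to right, this step is a 1,3-dipolar cycloaddition of a nitrone to an alkyne. Two bonds form: C7-C2 joins the carbon with the aryl ring to the carbon with the methoxymethyl group, and O4-C8 joins the oxygen to the terminal carbon. C7-N3 drops to a single bond, and C2-C8, a triple bond on the left, is drawn double on the right. The product is drawn with a ring of five atoms: C2, C8, O4, N3 and C7.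

The saddle point and the minima on both sides were optimised at B3LYP-D3(BJ)/def2-SVP, and at the saddle point the reacting atoms form a ring of five atoms. Every other level named here is a single point on those structures. How high is the barrier at each level, and what is the reaction energy? For the energies, what follows is electronic energy at B3LYP-D3(BJ)/def2-SVP in the gas phase, with each barrier counted from the separated molecules, wherever nothing else is named. The calculation gives a 7.7 kcal/mol barrier at B3LYP-D3(BJ)/def2-SVP in the gas phase, in electronic energy, above the separated molecules. For the step as a whole it finds a -47.5 kcal/mol reaction energy at B3LYP-D3(BJ)/def2-SVP in the gas phase, in electronic energy, between the separate, relaxed molecules of the two sides.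

What becomes of these numbers when the basis set alone is changed? The same structures return a 13.9 kcal/mol barrier at B3LYP-D3(BJ)/def2-TZVP//B3LYP-D3(BJ)/def2-SVP in the gas phase, in electronic energy, above the separated molecules. The step as a whole comes out with a -39.1 kcal/mol reaction energy at B3LYP-D3(BJ)/def2-TZVP//B3LYP-D3(BJ)/def2-SVP in the gas phase, in electronic energy, between the separate, relaxed molecules of the two sides. Going from B3LYP-D3(BJ)/def2-SVP to B3LYP-D3(BJ)/def2-TZVP//B3LYP-D3(BJ)/def2-SVP, in electronic energy in the gas phase, raises the barrier, counted from the separated molecules, by 6.2 kcal/mol.

Two further levels change both functional and basis set, and the next question is what each of them assigns to this saddle point. The single point with the Minnesota functional yields an 8.5 kcal/mol barrier at M06-2X/6-31G(d)//B3LYP-D3(BJ)/def2-SVP in the gas phase, in electronic energy, above the separated molecules. For the whole step it yields a -53.4 kcal/mol reaction energy at M06-2X/6-31G(d)//B3LYP-D3(BJ)/def2-SVP in the gas phase, in electronic energy, between the separate, relaxed molecules of the two sides. Going from B3LYP-D3(BJ)/def2-SVP to M06-2X/6-31G(d)//B3LYP-D3(BJ)/def2-SVP, in electronic energy in the gas phase, moves the barrier, counted from the separated molecules, by 0.8 kcal/mol: the two values count as about the same.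

The last single point on these structures brings a 12.5 kcal/mol barrier at ωB97M-V/def2-TZVP//B3LYP-D3(BJ)/def2-SVP in the gas phase, in electronic energy, above the separated molecules. Its figure for the whole step is a -48.6 kcal/mol reaction energy at ωB97M-V/def2-TZVP//B3LYP-D3(BJ)/def2-SVP in the gas phase, in electronic energy, between the separate, relaxed molecules of the two sides. Going from B3LYP-D3(BJ)/def2-SVP to ωB97M-V/def2-TZVP//B3LYP-D3(BJ)/def2-SVP, in electronic energy in the gas phase, raises the barrier, counted from the separated molecules, by 4.8 kcal/mol.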